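The labelled reaction `c1ccc([N-:7][N+:1]#[CH:5])cc1.CN(C)[C:9]#[N:3]>>CN(C)[c:9]1[n:7](-c2ccccc2)[n:1][cH:5][n:3]1` fixes the bonds to be made and broken by their atom labels. As drawn, from left to right, this step is a 1,3-dipolar cycloaddition of a nitrile imine to a nitrile. On the left stand two molecules. The nitrile imine is a chain of three heavy atoms, N7, N1 and C5: N7 carries the formal negative charge and a phenyl ring, N1 carries the formal positive charge and is triple-bonded to C5, and C5 bears one hydrogen. The other molecule is dimethylcyanamide, in which C9 is triple-bonded to N3 and singly bonded to the nitrogen of a dimethylamino group. On the right stands one neutral molecule, a triazole whose five-membered ring contains three nitrogens and two carbons. The new bonds are C5-N3 and N7-C9: each joins an end of the nitrile imine to an end of the nitrile. Gone are the triple bond between C5 and N1 and the triple bond between N3 and C9; those atom pairs remain neighbours, joined by ring bonds. In the ring, C5 lies between N1 and N3, C9 lies between N3 and N7, and N1 is bonded to N7. Both formal charges of the left side are absent on the right. Electronic energies in the gas phase are used throughout; by reaction energy is meant the difference between the separate, relaxed molecules of the two sides; both levels are run on one set of geometries, from B3LYP-D3(BJ)/def2-SVP. At B3LYP-D3(BJ)/def2-SVP this step's reaction energy is -82.1 kcal/mol; at B3LYP-D3(BJ)/def2-TZVP it is -74.0 kcal/mol, a shift of +8.1 kcal/mol. Within the class, over 63 counted steps, shifts run from +8.1 kcal/mol to +10.5 kcal/mol in eight cases of ten, with a median of +9.2 kcal/mol; this step is among those counted and lies at the lower end of that span. With a further step of this class in hand, the reaction energy at B3LYP-D3(BJ)/def2-TZVP is estimated as the one at B3LYP-D3(BJ)/def2-SVP plus 9.2 kcal/mol, with a margin of 1.3 kcal/mol (how far that span reaches from its median); it is the shift's spread that the margin measures: how near either level comes to the true value is another matter. This step by the rule: -82.1 kcal/mol plus 9.2 kcal/mol comes to -72.9 kcal/mol; the calculation at B3LYP-D3(BJ)/def2-TZVP has -74.0 kcal/mol; the two values lie 1.1 kcal/mol apart, inside the margin.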